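I start with the drawing: `C[O:9][C:4]Cl.C[SiH:1](C)c1ccc(F)cc1>>C[O:9][C@H:4](Cl)[Si:1](C)(C)c1ccc(F)cc1`. C4 carries only two groups, the methoxy group through O9 and a chlorine. Si1 carries two methyl groups, a phenyl ring with fluorine in the para position, and H1. As drawn, from left to right, this step is an insertion of a singlet carbene into the Si-H bond of a hydrosilane. Partner A is `C[O:9][C:4]Cl`, which bears C4 and O9, and partner B is `C[SiH:1](C)c1ccc(F)cc1`, which bears Si1 and H1.

Now the bookkeeping. Two bonds have to form, C4-Si1 and C4-H1. One has to break, Si1-H1. C4 ends up with four groups: O9, chlorine, Si1 and the former H1. Si1 keeps its two methyl groups and its ring. H1 changes owner. That gives me my questions. Does anything stand between the two ends of the path? How far has each bond come at the saddle point? Which partner gives electrons? What does each partner pay to take its shape? I take them in turn.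

The path comes first. The path has a single stage.

I go to the saddle point. The optimised structure has 2.17 Å for C4-Si1 and 1.77 Å for C4-H1 and 1.57 Å for Si1-H1 at the transition state. I need the two ends beside it. The path starts from an Si1-H1 distance of 1.50 Å at the reactant end of the path, and it finishes with a C4-Si1 distance of 1.92 Å at the product end of the path and a C4-H1 distance of 1.10 Å.

I want one common scale for all three bonds. Here, by bond order is meant the Wiberg bond order in the IAO basis, by charge the IAO charge, at B3LYP-D3(BJ)/def2-SVP. C4-Si1 has made 52% of its change in bond order at the transition state. C4-H1 has made 33% of its change in bond order, and Si1-H1 has made 36% of its change in bond order. Which of the two new bonds has come further? C4-Si1 is further along than C4-H1 at the transition state. And how does the breaking bond stand against the new bond to hydrogen? At the transition state, Si1-H1 and C4-H1 are about equally far along. Where does that put the saddle point between the two ends? The three forming and breaking bonds have made 40% of their change in bond order on average at the transition state, and the transition state is central. Next door to the reacting carbon I find a bond order of 1.33 for O9-C4 at the transition state.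

Which way does charge run? Partner B has given up 0.10 e of charge at the transition state, and partner A has taken up 0.10 e of charge at the transition state. On the orbital side, the gap from the HOMO of partner A to the LUMO of partner B at B3LYP-D3(BJ)/def2-SVP, 6.0 eV, is larger than the gap from the HOMO of partner B to the LUMO of partner A at B3LYP-D3(BJ)/def2-SVP, 5.2 eV.

Now I turn to energy. Here the level is ωB97M-V/def2-TZVP//B3LYP-D3(BJ)/def2-SVP in the gas phase, energies are told in electronic energy and a barrier is measured from the complex of the two partners, save where something else is named. How high is the climb? I get an 11.0 kcal/mol barrier in electronic energy above the complex of the two partners at ωB97M-V/def2-TZVP//B3LYP-D3(BJ)/def2-SVP in the gas phase. And what about the bending of each partner? The electronic distortion energy of partner B at B3LYP-D3(BJ)/def2-SVP in the gas phase, 9.9 kcal/mol, is larger than that of partner A, 3.2 kcal/mol. Where does the step end? The computed path finishes with a reaction energy that comes to -60.6 kcal/mol in electronic energy between the minima at the two ends of the path at ωB97M-V/def2-TZVP//B3LYP-D3(BJ)/def2-SVP in the gas phase.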